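`CC(=O)N[c:13]1[cH:4][cH:2][c:7]([O:11][CH2:10][CH:5]=[CH2:12])[cH:1][cH:9]1`

C7 of the benzene ring carries the ether oxygen O11, and O11 carries an allyl chain: C10 next to the oxygen, then C5, then C12, with C5-C12 as the double bond. C2 stands next to C7 and bears a hydrogen. The acetamido group sits on C13, across the ring from C7.

What becomes of these atoms? The step as drawn is `CC(=O)N[c:13]1[cH:4][cH:2][c:7]([O:11][CH2:10][CH:5]=[CH2:12])[cH:1][cH:9]1>>CC(=O)N[C:13]1=[CH:4][C@@H:2]([CH2:12][CH:5]=[CH2:10])[C:7](=[O:11])[CH:1]=[CH:9]1`. Across the arrow, C2-C12 forms and O11-C10 breaks. C10-C5 rises to a double bond and C5-C12 drops to a single bond. C7-O11 rises to a double bond, and C2 ends up bearing both its hydrogen and the allyl chain.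

As drawn, from left to right, this step is a Claisen-type [3,3]-sigmatropic rearrangement of an allyl vinyl or allyl aryl ether, sulfide or amine.

The saddle point between the two ends has a chair shape.

How high should the climb be? The forecaster reasoned that the acetamido nitrogen on C13 would raise electron density at O11 and loosen the carbon-oxygen bond slightly. The barrier should therefore sit somewhat below that of the parent ether. The forecaster judged that disrupting the benzene ring would cost more than the new carbon-carbon bond and the carbonyl would repay. The product should therefore lie above the reactant. The carbonyl and the remaining diene should recover part of that cost.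

Now the height itself. Unless something else is named, an energy here is an electronic energy at ωB97M-V/def2-TZVP on geometries from B3LYP-D3(BJ)/def2-SVP in the gas phase and a barrier is counted from the reactant at its lowest located minimum. The calculation arrives at a barrier that comes to 39.6 kcal/mol above the reactant at its lowest located minimum, in electronic energy at ωB97M-V/def2-TZVP//B3LYP-D3(BJ)/def2-SVP in the gas phase. The blind forecast of 32.0 kcal/mol for the barrier in electronic energy above the reactant at its lowest located minimum at ωB97M-V/def2-TZVP//B3LYP-D3(BJ)/def2-SVP in the gas phase proved 7.6 kcal/mol too low.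

Does the figure depend on where the count starts? A second starting point lies on the path itself. That count gives a barrier that comes to 38.9 kcal/mol above the minimum at the reactant end of the path, in electronic energy at ωB97M-V/def2-TZVP//B3LYP-D3(BJ)/def2-SVP in the gas phase.

What does the level of theory do on unchanged geometries? Keeping the structures of the saddle point and of the minima on both sides as B3LYP-D3(BJ)/def2-SVP gave them, the barrier in electronic energy above the reactant at its lowest located minimum in the gas phase is 33.7 kcal/mol at B3LYP-D3(BJ)/def2-SVP, 31.3 kcal/mol at B3LYP-D3(BJ)/def2-TZVP, 41.8 kcal/mol at ωB97X-D/def2-SVP and 39.6 kcal/mol at ωB97M-V/def2-TZVP. Two shifts can be read against the geometry's own level. Going from B3LYP-D3(BJ)/def2-SVP to B3LYP-D3(BJ)/def2-TZVP//B3LYP-D3(BJ)/def2-SVP, in electronic energy in the gas phase, lowers the barrier, counted from the reactant at its lowest located minimum, by 2.4 kcal/mol. Going from B3LYP-D3(BJ)/def2-SVP to ωB97X-D/def2-SVP//B3LYP-D3(BJ)/def2-SVP, in electronic energy in the gas phase, raises the barrier, counted from the reactant at its lowest located minimum, by 8.1 kcal/mol.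

Where does the step lead? The step has a reaction energy of 9.8 kcal/mol between the reactant and the product, each at its lowest located minimum, in electronic energy at ωB97M-V/def2-TZVP//B3LYP-D3(BJ)/def2-SVP in the gas phase. The path shows a reaction energy of 9.8 kcal/mol between the minima at the two ends of the path, in electronic energy at ωB97M-V/def2-TZVP//B3LYP-D3(BJ)/def2-SVP in the gas phase. The calculation also reports a reaction energy of 11.8 kcal/mol between the minima at the two ends of the path, in electronic energy at B3LYP-D3(BJ)/def2-SVP in the gas phase. The blind forecast of 6.0 kcal/mol for the reaction energy in electronic energy between the reactant and the product, each at its lowest located minimum at ωB97M-V/def2-TZVP//B3LYP-D3(BJ)/def2-SVP in the gas phase proved 3.8 kcal/mol too low.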